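Three bonds have to change in `CC(C)C[CH2:9][CH2:4][S@@+:5](C)[CH2-:7]>>C[S:5][CH3:7].CC(C)C[CH:9]=[CH2:4]`: H9-C7 forms, while H9-C9 and C4-S5 break. As drawn, from left to right, this step is an alpha',beta elimination of a free sulfonium ylide over five centres, the ylide carbon taking the beta hydrogen, giving an alkene and a sulfide. The starting molecule is one neutral species with two formal charges: S5 carries the plus and C7, a methylene end, carries the minus. S5 holds three carbons: C7, a methyl group and C4. It is a stereocentre as drawn. C4 is a methylene bonded to C9, and C9 carries H9, one further hydrogen and an isobutyl group. On the product side stand two neutral molecules. One is dimethyl sulfide, `C[S:5][CH3:7]`, where C7 is now a methyl group with the former H9 as its third hydrogen, and S5 holds two methyl groups and no charge. The other is the alkene `CC(C)C[CH:9]=[CH2:4]`: C9-C4 rises to a double bond, C4 is a terminal methylene, and C9 bears the isobutyl group and one hydrogen. All energies are electronic energies in the gas phase; the geometries come from B3LYP-D3(BJ)/def2-SVP and stay the same at both levels; a reaction energy is the difference between the separate, relaxed molecules of the two sides. This step's reaction energy is -31.3 kcal/mol at B3LYP-D3(BJ)/def2-SVP and -29.1 kcal/mol at B3LYP-D3(BJ)/def2-TZVP, a shift of +2.2 kcal/mol. Over 50 counted steps of this class, the shift has its median at +2.0 kcal/mol; +0.7 kcal/mol to +2.6 kcal/mol holds eight of ten; this step, one of those counted, lies inside that span. Given a further step of the class, add 2.0 kcal/mol to its reaction energy at B3LYP-D3(BJ)/def2-SVP to estimate the one at B3LYP-D3(BJ)/def2-TZVP; 1.3 kcal/mol is the margin, as far as that span reaches from the median; the margin tells how well the one level can stand in for the other in this class, not how accurate either is. This step by the rule: -31.3 kcal/mol plus 2.0 kcal/mol comes to -29.3 kcal/mol; the calculation at B3LYP-D3(BJ)/def2-TZVP has -29.1 kcal/mol; the difference, 0.2 kcal/mol, is inside the margin.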